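How much does the barrier of `COC(=O)[C:3]1=[C:7](c2ccc(Cl)cc2)[CH2:6][C:5](=[O:4])[CH2:9]1>>COC(=O)[C:3]([C:7](c1ccc(Cl)cc1)=[CH2:6])=[CH2:9].[C-:5]#[O+:4]` depend on the level of theory?

Start with the bonds. Two have to break, C6-C5 and C9-C5, and both belong to C5, the ketone carbon of the five-membered ring. Then C5 leaves with O4 alone, and the C5-O4 double bond of the ketone ends as the triple bond of carbon monoxide. No bond joins a new pair of atoms. The remaining ring atoms reorganise: C6-C7 rises to a double bond, C3-C9 rises to a double bond, and C7-C3 drops to a single bond. The ester group stays on C3 and the chlorophenyl group stays on C7.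

The step drawn here, read from left to right, is a cheletropic loss of carbon monoxide from a cyclic ketone to a diene.

The saddle point and the minima on both sides were optimised at B3LYP-D3(BJ)/def2-SVP, and every other level is a single point on those geometries. What does each other level do to the barrier, in which direction and by how much? How high is the barrier at each level? And what of the reaction energy? One convention comes first: barriers are counted from the reactant at its lowest located minimum; unless something else is named they are given in electronic energy, in the gas phase, at B3LYP-D3(BJ)/def2-SVP.

Take the shifts one level at a time. Begin with one change of basis set: going from B3LYP-D3(BJ)/def2-SVP to B3LYP-D3(BJ)/def2-TZVP//B3LYP-D3(BJ)/def2-SVP, in electronic energy in the gas phase, lowers the barrier, counted from the reactant at its lowest located minimum, by 4.3 kcal/mol. Now a new functional and a new basis set at once: going from B3LYP-D3(BJ)/def2-SVP to M06-2X/6-311+G(d,p)//B3LYP-D3(BJ)/def2-SVP, in electronic energy in the gas phase, lowers the barrier, counted from the reactant at its lowest located minimum, by 1.8 kcal/mol. Keep that functional and change the basis set: going from B3LYP-D3(BJ)/def2-SVP to M06-2X/def2-TZVP//B3LYP-D3(BJ)/def2-SVP, in electronic energy in the gas phase, lowers the barrier, counted from the reactant at its lowest located minimum, by 1.5 kcal/mol. A third functional enters on the basis set of the geometry's own level: going from B3LYP-D3(BJ)/def2-SVP to PBE0-D3(BJ)/def2-SVP//B3LYP-D3(BJ)/def2-SVP, in electronic energy in the gas phase, raises the barrier, counted from the reactant at its lowest located minimum, by 7.3 kcal/mol. That third functional with a change of basis set ends the series: going from B3LYP-D3(BJ)/def2-SVP to PBE0-D3(BJ)/def2-TZVP//B3LYP-D3(BJ)/def2-SVP, in electronic energy in the gas phase, raises the barrier, counted from the reactant at its lowest located minimum, by 2.9 kcal/mol.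

How high, then, is the saddle point at each level? In the calculation, the barrier in electronic energy above the reactant at its lowest located minimum in the gas phase, always with the saddle point and the minima on both sides as optimised at B3LYP-D3(BJ)/def2-SVP, comes to 54.6 kcal/mol at B3LYP-D3(BJ)/def2-SVP, 50.2 kcal/mol at B3LYP-D3(BJ)/def2-TZVP, 52.8 kcal/mol at M06-2X/6-311+G(d,p), 53.1 kcal/mol at M06-2X/def2-TZVP, 61.8 kcal/mol at PBE0-D3(BJ)/def2-SVP and 57.5 kcal/mol at PBE0-D3(BJ)/def2-TZVP.

Now the two sides of the step, taken as separate molecules. The series opens with a reaction energy in electronic energy between the separate, relaxed molecules of the two sides at B3LYP-D3(BJ)/def2-SVP in the gas phase that comes to 32.4 kcal/mol. Beside it stands a reaction energy in electronic energy between the separate, relaxed molecules of the two sides at B3LYP-D3(BJ)/def2-TZVP//B3LYP-D3(BJ)/def2-SVP in the gas phase that comes to 25.6 kcal/mol. The next pair of levels brings a reaction energy in electronic energy between the separate, relaxed molecules of the two sides at M06-2X/6-311+G(d,p)//B3LYP-D3(BJ)/def2-SVP in the gas phase that comes to 24.9 kcal/mol and a reaction energy in electronic energy between the separate, relaxed molecules of the two sides at M06-2X/def2-TZVP//B3LYP-D3(BJ)/def2-SVP in the gas phase that comes to 24.6 kcal/mol. The closing pair brings a reaction energy in electronic energy between the separate, relaxed molecules of the two sides at PBE0-D3(BJ)/def2-SVP//B3LYP-D3(BJ)/def2-SVP in the gas phase that comes to 42.6 kcal/mol and a reaction energy in electronic energy between the separate, relaxed molecules of the two sides at PBE0-D3(BJ)/def2-TZVP//B3LYP-D3(BJ)/def2-SVP in the gas phase that comes to 36.9 kcal/mol.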